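`CCC(=O)[CH2:1][c:3]1[n:8][o:4][c:9](=O)[o:6]1`

A ketone side chain sits next to the reacting ring: an ethyl ketone whose methylene carbon C1 is bonded directly to the ring carbon C3. The step as drawn is `CCC(=O)[CH2:1][c:3]1[n:8][o:4][c:9](=O)[o:6]1>>CCC(=O)[CH2:1][N:8]=[C:3]=[O:6].O=[C:9]=[O:4]`. As drawn, from left to right, this step is a loss of carbon dioxide from a dioxazolone to an isocyanate (the Lossen type). The left side holds one molecule, and it has one five-membered ring. Going round that ring from C3, one meets N8, O4, C9 and O6, and O6 closes back onto C3. C9 carries a carbonyl oxygen outside the ring, while N8 carries no group of its own. The right side holds two molecules: the isocyanate `CCC(=O)[CH2:1][N:8]=[C:3]=[O:6]` and carbon dioxide `O=[C:9]=[O:4]`. C1-N8 is the one new bond, and C1-C3 is gone: C1 passes from C3 to N8. In the isocyanate, C1 stands between N8 and the ketone carbonyl carbon. N8-O4 breaks, which parts N8 from O4. C9-O6 breaks as well, which parts the carbon dioxide unit from O6. C3-O6 rises to a double bond in the isocyanate, where C3 has N8 and O6 as its two neighbours. O4-C9 rises to a double bond in carbon dioxide, where the second oxygen on C9 is the carbonyl oxygen of the ring.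

The energies are electronic, in the gas phase; reaction energies are differences between the separate, relaxed molecules of the two sides; one set of geometries, optimised at B3LYP-D3(BJ)/def2-SVP, serves both levels. The reaction energy of this step is -41.7 kcal/mol at B3LYP-D3(BJ)/def2-SVP, -38.4 kcal/mol at ωB97M-V/def2-TZVP; the shift is +3.3 kcal/mol. Within the class, over 256 counted steps, the same change of level shifts the reaction energy by +3.1 kcal/mol in the median, by +2.8 kcal/mol to +3.5 kcal/mol in eight of ten; this step is among those counted and lies inside that span. For a further step in this class, the class's rule gives that step's reaction energy at ωB97M-V/def2-TZVP as the one at B3LYP-D3(BJ)/def2-SVP plus 3.1 kcal/mol, with a margin of 0.4 kcal/mol, as far as that span reaches from the median; the margin is on the shift between the two levels alone, not on how accurate either level is. Applied to this step, the rule turns -41.7 kcal/mol into -38.6 kcal/mol (plus 3.1 kcal/mol), where ωB97M-V/def2-TZVP gives -38.4 kcal/mol, a gap of 0.2 kcal/mol, inside the margin.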